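`C/[CH:8]=[CH:5]/[CH-:3][N+:1](c1cccnc1)=[CH2:4]>>C[C@H:8]1[CH2:4][N:1](c2cccnc2)[CH:3]=[CH:5]1`

`C/[CH:8]=[CH:5]/[CH-:3][N+:1](c1ccc(C#N)cc1)=[CH2:4]>>C[C@H:8]1[CH2:4][N:1](c2ccc(C#N)cc2)[CH:3]=[CH:5]1`

The pair shown is made of two reactions of a single class: each time, from left to right as drawn, a 1,5-electrocyclisation of a C-vinyl azomethine ylide.

The single change between the two structures is the group on N1: the 3-pyridyl member carries a 3-pyridyl ring there, and the 4-cyanophenyl member carries a 4-cyanophenyl ring. On the left-hand side of each reaction stands an open-chain ylide, with a positive formal charge on N1 and a negative one on C3. N1 is joined by a double bond to the methylene carbon C4 and by a single bond to C3, and C3 is bonded to C5 of the alkene C5-C8, whose other carbon, C8, bears a methyl group. On the right-hand side stands a neutral five-membered ring of one nitrogen and four carbons. In both members, the new bond C4-C8 closes this ring, N1-C4 drops to a single bond, C5-C8 drops to a single bond, and C3-C5 rises to a double bond. No connection between two atoms is gone. On each side the changed group is attached through a ring carbon to N1, an atom whose bonds change. In the 3-pyridyl member the ring nitrogen is separated from that ring carbon by one carbon; in the 4-cyanophenyl member the cyano group stands para to it.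

What is compared throughout is the reaction energy at B3LYP-D3(BJ)/def2-SVP in the gas phase; a difference of 1.0 kcal/mol or less is too close to call; above that, the lower reaction energy is the more negative or less positive one; for both members the reaction energy is taken between the reactant and the product, each at its lowest located minimum, right-hand side less left-hand side; reactants and products keep the structures optimised at B3LYP-D3(BJ)/def2-SVP, where their harmonic frequencies are computed as well; in the free energies the temperature is 298.15 K and each molecule is an ideal gas at 1 atm. For the reaction energy in electronic energy the calculation returns -42.5 kcal/mol for the 3-pyridyl member and -45.1 kcal/mol for the 4-cyanophenyl member, so that the 4-cyanophenyl member lies 2.6 kcal/mol lower. The reaction energies in free energy are -39.2 kcal/mol (the 3-pyridyl member) and -41.5 kcal/mol (the 4-cyanophenyl member); the 4-cyanophenyl member's reaction energy is the lower of the two, by 2.3 kcal/mol. The 4-cyanophenyl member's reaction energy less the 3-pyridyl member's equals the energy of an exchange on paper, in which the 4-cyanophenyl member's reaction runs forwards and the 3-pyridyl member's backwards. The step from electronic energy to free energy changes the reaction energy of the 3-pyridyl member by +3.3 kcal/mol and that of the 4-cyanophenyl member by +3.6 kcal/mol: the difference goes from -2.6 kcal/mol to -2.3 kcal/mol, a change of 0.3 kcal/mol. The count for this class covers 154 pairs built from 112 reactions: signs aside, the median is 2.7 kcal/mol for a reaction energy's shift and 0.3 kcal/mol for a difference's change, and 0.8 kcal/mol bounds the change in eight pairs out of ten; 132 pairs can be ranked in electronic energy, and in free energy the ranking is unchanged in 125, reversed in none and lost, as too close, in 7; this pair is one of the pairs counted for the class. For a pair of the class that was not counted, carry the difference in electronic energy over unchanged; eight times out of ten the difference in free energy lies within 0.8 kcal/mol of that; the ranking is kept in 125 of 132 ranked pairs; for a single reaction energy the median shift is 2.7 kcal/mol: at least twice a difference's 0.3 kcal/mol; agreement between the two settings is counted; the accuracy of the harmonic treatment is a separate matter. For this pair the rule is off by 0.3 kcal/mol, a miss within the 0.8 kcal/mol that covers eight pairs in ten; the ranking is the same both times: the 4-cyanophenyl member lies lower in electronic energy and in free energy.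

How often such an estimate holds was counted on some computed cases of the class; for further cases it may hold less often.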